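The groups on the reacting atoms can be read straight off the drawing: `C[C@@:3]1(c2ccccn2)[CH:2]=[CH:4][CH2:8][S:5]1(=O)=O>>C/[C:3](c1ccccn1)=[CH:2]/[CH:4]=[CH2:8].O=[S:5]=O`. As drawn, from left to right, this step is a cheletropic loss of sulfur dioxide from a 3-sulfolene to a diene. C3 carries a methyl group and a pyridine ring, joined through the pyridine carbon next to its nitrogen, and it is a stereocentre as drawn. C8 is a plain methylene with two hydrogens. S5 sits between those two carbons and bears two oxygens, each drawn with a double bond. The alkene carbons C2 and C4 carry one hydrogen each. The starting material is a five-membered ring made of one sulfur and four carbons. On the product side stand two separate molecules. One is sulfur dioxide, `O=[S:5]=O`, which holds S5 and its two oxygens. The other is an open-chain diene, `C/[C:3](c1ccccn1)=[CH:2]/[CH:4]=[CH2:8]`, with C3 at one end of the diene and C8 at the other. C3-S5 breaks and C8-S5 breaks. C3-C2 rises to a double bond, C4-C8 rises to a double bond, and C2-C4 drops to a single bond. No pair of atoms that stood unbonded in the ring becomes bonded. A reaction energy is the difference between the separate, relaxed molecules of the two sides; the comparison is of electronic energies in the gas phase; one set of geometries, optimised at B3LYP-D3(BJ)/def2-SVP, serves both levels. This step's reaction energy reads 7.6 kcal/mol at B3LYP-D3(BJ)/def2-SVP and 15.3 kcal/mol at ωB97M-V/def2-TZVP: the reaction energy shifts by +7.7 kcal/mol. Within the class, over 493 counted steps, the median shift is +8.8 kcal/mol and eight of ten fall between +7.6 kcal/mol and +10.1 kcal/mol; among those counted, this step lies inside that span. As to a further step of the class, add 8.8 kcal/mol to its reaction energy at B3LYP-D3(BJ)/def2-SVP to estimate the one at ωB97M-V/def2-TZVP, usually to within 1.3 kcal/mol, as far as that span reaches from the median; it is the shift's spread that the margin measures: how near either level comes to the true value is another matter. Worked on this step, 7.6 kcal/mol plus 8.8 kcal/mol makes 16.4 kcal/mol; the calculation at ωB97M-V/def2-TZVP has 15.3 kcal/mol; the difference, 1.1 kcal/mol, is inside the margin.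

How often such an estimate holds was counted on some computed cases of the class; for further cases it may hold less often.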